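In `C[C:1]#[N+:2][CH2-:6].C[C:3]#[C:7]C1CCCC1>>C[C:1]1=[N:2][CH2:6][C:7](C2CCCC2)=[C:3]1C`, two bonds have to be made, C1-C3 and C6-C7, and one bond of each triple bond has to go: C3-C7 is a double bond in the product, and the triple bond between C1 and N2 likewise. As drawn, from left to right, this step is a 1,3-dipolar cycloaddition of a nitrile ylide to an alkyne. The ylide `[CH2-:6][N+:2]#[C:1]C` has three reacting atoms in a chain. C1 carries a methyl group and is triply bonded to N2, N2 bears the formal positive charge, and C6, the methylene end bonded to N2, bears the formal negative charge. The alkyne `C[C:3]#[C:7]C1CCCC1` has its triple bond between C3 and C7, with a methyl group on C3 and a cyclopentyl group on C7. The product `C[C:1]1=[N:2][CH2:6][C:7](C2CCCC2)=[C:3]1C` has a new five-membered ring of C1, N2, C6, C7 and C3, and it carries no formal charge. In that ring, C1 bears its methyl group and is doubly bonded to N2, C6 is a methylene carbon between N2 and C7, and C3 and C7 bear the methyl and cyclopentyl groups on their double bond. Electronic energies in the gas phase, barriers from the complex of the two partners; both levels on geometries from B3LYP-D3(BJ)/def2-SVP. The barrier of this step: 14.6 kcal/mol at M06-2X/def2-TZVP; 14.2 kcal/mol at ωB97M-V/def2-TZVP; the move, -0.4 kcal/mol. Over 61 steps of the class, computed alike, that change has a median of -0.1 kcal/mol; its middle eight tenths run from -0.5 kcal/mol to +0.3 kcal/mol: this step lies inside that span. Little comes from the class's median move, -0.1 kcal/mol, so look to the allowance; for a next step computed alike, put the ωB97M-V/def2-TZVP barrier at the M06-2X/def2-TZVP barrier plus the class's median, allowance 0.4 kcal/mol: of the steps counted, eight of ten or more bear that out. This step's own barriers, 14.6 kcal/mol at M06-2X/def2-TZVP and 14.2 kcal/mol at ωB97M-V/def2-TZVP, differ by 0.4 kcal/mol; the class's median added gives a sum of 14.5 kcal/mol, 0.3 kcal/mol away: within the allowance. The 61 steps counted include this step.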